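Let us begin with what the forecaster could see: the structures, the bonds that change, the level and the medium, and no number of any kind from the calculation. So we put on the board just what it had, the step as drawn: `C[B-:7](C)([CH2:8][CH:3]=[CH2:5])[N+:9](C)=[CH2:1]>>C[B:7](C)[N:9](C)[CH2:1][CH2:5][CH:3]=[CH2:8]`. As drawn, from left to right, this step is a transfer of the allyl group from boron to the imine carbon within the adduct of an allylborane with an imine, over a ring of six, giving an aminoborane.

Let us read the drawing slowly. B7 bears two methyl groups and the allyl group through C8, and it is bonded to N9. N9 bears a methyl group and a double bond to C1. Boron carries the formal negative charge, nitrogen the formal positive one. Following the arrows, C5-C1 forms and C8-B7 breaks, C3-C8 rises to a double bond, and C5-C3 and N9-C1 each drop to a single bond. The atoms C8, C3, C5, C1, N9 and B7 close a ring of six at the transition state, and we are looking at the boat path, with those atoms lying roughly as in the boat form of cyclohexane.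

Now the forecaster's reasoning. The forecaster reasoned that the step should have a large driving force, with a neutral aminoborane replacing the charged centres and a new carbon-carbon bond replacing a weaker carbon-boron bond. It reasoned that the link between the two charged centres would hold C1 and C5 close together. The forecaster inferred an early transition state from all this. It expected C5-C1 to be still long at that point, and it expected C8-B7 to be stretched only modestly past its normal length. The forecaster guessed a figure for each of those two lengths and a barrier above the reactant minimum as well.

Now we open the calculation and go to the saddle point. The optimised structure carries a single imaginary frequency of 384i cm-1. The path has a single stage. What moves in that mode? C5-C1 makes up 58% of the stretching of the two forming and breaking bonds in the imaginary mode, and C8-B7 makes up 42% of the stretching of the two forming and breaking bonds in the imaginary mode.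

Take the forming bond on the board. The new bond settles at a C5-C1 distance of 1.54 Å at the product end of the path. The saddle point has a C5-C1 distance of 2.26 Å at the transition state. The forecast of 2.25 Å for C5-C1 was 0.01 Å too short, which counts as a hit.

Next comes the bond to boron. It starts from a C8-B7 distance of 1.67 Å at the reactant end of the path. The saddle point has a C8-B7 distance of 1.97 Å at the transition state. The forecast of 1.95 Å for C8-B7 was 0.02 Å too short, which counts as a hit.

How far have the bonds come at this point? Bond orders are Wiberg bond orders in the IAO basis and charges are IAO charges, at B3LYP-D3(BJ)/def2-SVP. The two bonds on the board stand as C5-C1 with a bond order of 0.34 at the transition state and C8-B7 with a bond order of 0.53. Inside the allyl frame we write down C3-C8 with a bond order of 1.34 and C5-C3 with a bond order of 1.53. Around nitrogen we write down N9-C1 with a bond order of 1.48 and B7-N9 with a bond order of 0.94. C5-C1 has covered 34% of the way to its product bond order, and C8-B7 has covered 38% of the way to its product bond order. C8-B7 and C5-C1 are about equally far along at the transition state. The two forming and breaking bonds have made 36% of their change in bond order on average at the transition state, and the calculation gives a synchronicity of 0.95 at the transition state. The blind forecast that the transition state would be early holds: the saddle point is early.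

That leaves the energies. What follows is electronic energy with zero-point energy at ωB97M-V/def2-TZVP on geometries from B3LYP-D3(BJ)/def2-SVP in the gas phase wherever nothing else is named, with each barrier counted from the reactant at its lowest located minimum. For the step as a whole, the calculation has a -27.0 kcal/mol reaction energy in electronic energy with zero-point energy between the separate, relaxed molecules of the two sides at ωB97M-V/def2-TZVP//B3LYP-D3(BJ)/def2-SVP in the gas phase. For the climb to the saddle point, we write down a barrier in electronic energy with zero-point energy above the reactant at its lowest located minimum at ωB97M-V/def2-TZVP//B3LYP-D3(BJ)/def2-SVP in the gas phase that comes to 12.5 kcal/mol. The blind forecast of 14.0 kcal/mol for the barrier in electronic energy with zero-point energy above the reactant at its lowest located minimum at ωB97M-V/def2-TZVP//B3LYP-D3(BJ)/def2-SVP in the gas phase was 1.5 kcal/mol too high, which counts as a hit.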